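`FC(F)(F)[C:4]#[N+:8][S-:6].C[CH:2]=[O:3]`

Student: When this nitrile sulfide meets acetaldehyde, which bonds change, and how far does the barrier depend on the kind of calculation?

Tutor: Let us take the groups on the reacting atoms, as drawn. C4 carries a trifluoromethyl group and is triply bonded to N8; N8 carries a formal positive charge and is bonded to S6, which carries a formal negative charge. On the other molecule, C2 carries a methyl group and one hydrogen and is doubly bonded to O3. The reaction as drawn runs `FC(F)(F)[C:4]#[N+:8][S-:6].C[CH:2]=[O:3]>>C[C@@H:2]1[S:6][N:8]=[C:4](C(F)(F)F)[O:3]1`. As drawn, from left to right, this step is a 1,3-dipolar cycloaddition of a nitrile sulfide to a carbonyl group.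

The nitrile sulfide `FC(F)(F)[C:4]#[N+:8][S-:6]` offers a chain of three atoms, C4, N8 and S6, and both ends of that chain react. Acetaldehyde, `C[CH:2]=[O:3]`, offers the two atoms of its carbonyl group, C2 and O3. Two bonds form, and they pair the ends crosswise. C4-O3 forms between the nitrile carbon and the carbonyl oxygen. S6-C2 forms between the sulfur and the carbonyl carbon. C4-N8 drops to a double bond, and O3-C2 drops to a single bond. The sulfur-nitrogen bond is drawn single on both sides.

What is new in `C[C@H:2]1[O:3][C:4](C(F)(F)F)=[N:8][S:6]1` is a five-membered ring of C2, S6, N8, C4 and O3, free of formal charges. C2 now bears the methyl group, a hydrogen, O3 and S6, and it is drawn as a stereocentre with one configuration. C4 bears the trifluoromethyl group and O3, and it keeps a double bond to N8.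

The geometries come from B3LYP-D3(BJ)/def2-SVP; the barriers, electronic energies in the gas phase, count from the separated molecules. From M06-2X/def2-TZVP to ωB97M-V/def2-TZVP this step's barrier goes from 5.4 kcal/mol to 4.0 kcal/mol: by -1.4 kcal/mol. For that change the class's median is -1.9 kcal/mol over 42 steps computed alike; eight of ten lie between -2.5 kcal/mol and -1.4 kcal/mol; this step lies at the upper edge of that span. For a next step of this class computed alike: add the class's median to the barrier at M06-2X/def2-TZVP and allow for 0.6 kcal/mol: in eight of ten or more of these steps the sum lay that near the barrier at ωB97M-V/def2-TZVP. For this step the sum is 3.5 kcal/mol and the barrier at ωB97M-V/def2-TZVP 4.0 kcal/mol: 0.5 kcal/mol apart, within the allowance; without the median added the miss is 1.4 kcal/mol; this step is one of the 42 steps counted.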